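Two bonds have to break in `CCC(=O)[C:8]1=[CH:1][C@@H:2](C)[N:6]=[N:4][CH2:5]1>>CCC(=O)[C:8](/[CH:1]=[CH:2]/C)=[CH2:5].[N:6]#[N:4]`: C2-N6 and C5-N4. None has to be made between atoms that start apart. The reactant is a neutral six-membered ring of four carbons and two neighbouring nitrogens, carrying a ketone side chain and a methyl group. Going round the ring, C8 is double-bonded to C1, C1 is joined to C2, C2 to N6, N6 is double-bonded to N4, N4 is joined to C5, and C5 closes back onto C8. A propanoyl group sits on C8, with its carbonyl carbon attached directly to that ring carbon. C1 bears one hydrogen. C2 is a stereogenic carbon bearing the methyl group and one hydrogen. C5 is a methylene carbon lying between C8 and N4. N6 and N4 leave the ring as dinitrogen, with N4-N6 rising to a triple bond. In the open-chain ketone that remains, C2-C1 rises to a double bond, drawn (E), C8-C5 rises to a double bond with C5 as a methylene end, and C1-C8 drops to a single bond.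

This reaction's class has a card (the numbers of one class's reactions, counted together), which rests on 36 reactions of our own computing; each is, as drawn, a retro-Diels-Alder loss of dinitrogen from a 3,6-dihydropyridazine to a diene; all of them start from a 3,6-dihydropyridazine with a methyl group on a saturated ring carbon and a group on the double bond; the card takes, of each reaction, the path that forms the new stereogenic double bond in the (E) form. From one of the card's reactions to the next the group on the double-bond carbon farther from the methyl group changes; nothing else that is drawn differs among them. The setting: electronic energy, ωB97M-V/def2-TZVP//B3LYP-D3(BJ)/def2-SVP, the gas phase; a barrier is measured from the minimum at the reactant end of the path. From 11.6 kcal/mol to 12.9 kcal/mol run the middle eight tenths of the card's barriers; the median of all is 12.3 kcal/mol. Estimating each member by the median of all the others gives a mean absolute error of 0.5 kcal/mol, and 97% of the members come out within two kcal/mol. Left out in its turn, this reaction is given 12.3 kcal/mol. 11.0 kcal/mol is the barrier from this reaction's own calculation. Of the card's barriers eight in ten fill a range, and this one lies under its lower end. Estimate and calculation lie 1.3 kcal/mol apart, the estimate too high; on the mean the card errs by 0.5 kcal/mol, so this miss is the larger. At the saddle point, C2-N6 spans 1.84 Å to 1.90 Å over the card's middle eight tenths, is estimated at 1.87 Å and calculated at 1.90 Å; C5-N4 spans 1.74 Å to 1.81 Å over the card's middle eight tenths, is estimated at 1.78 Å and calculated at 1.73 Å.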